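Two small molecules, one ring to make. The forecaster thought of a ketene and an aldehyde closing to a four-membered lactone ring. I take that thought and read the drawing myself. Partner A is `O=[C:7]=[CH:3]C(F)(F)F`, which bears C3 and C7, and partner B is `COC(=O)OC[CH:9]=[O:4]`, which bears O4 and C9. C3 carries the trifluoromethyl group. C9 carries the methylene that leads on to the carbonate. C3-C9 forms as a new bond, and C7-O4 forms as a new bond. C3-C7 drops to a single bond, and C9-O4 drops to a single bond. The product holds a four-membered ring.

Now the polarity of the pair, step by step, as a forecast. The forecaster reasoned that C7 should be the electrophilic site. It reasoned that the trifluoromethyl group on C3 would make C7 a very good acceptor and leave C3 a poor nucleophile. The forecaster assumed that O4 would be the donor end of the carbonyl. It judged that the carbonate ester on the adjacent methylene would pull slightly and leave the direction of flow alone. The forecaster concluded that C7-O4 should be close to a single bond at the transition state and that C3-C9 should still be long.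

I accept that as the working line and move on to the shape. The forecaster pictured one bond advanced and the other early. It judged the overall progress balanced and the position central.

The barrier comes last in this chain. The forecaster reasoned that the electron-poor ketene would ease the electronic barrier. It argued that two molecules joining should still pay an entropic cost. The forecaster concluded that this cost would be unavoidable. The forecaster guessed one value for the barrier and one length for each forming bond.

That closes the forecast. I turn to the calculation and fix the energy scale. Energies are given in free energy (harmonic, 1 M) at ωB97M-V/def2-TZVP//B3LYP-D3(BJ)/def2-SVP in the gas phase, unless something else is named, and a barrier is counted from the separated molecules. The saddle point carries a single imaginary frequency of 502i cm-1. Along it, the path runs in one stage.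

Now the height of the step. On the geometries optimised at B3LYP-D3(BJ)/def2-SVP, the saddle point's and those of the minima on both sides, the barrier in free energy (harmonic, 1 M) above the separated molecules in the gas phase comes to 33.7 kcal/mol at B3LYP-D3(BJ)/def2-SVP, 39.1 kcal/mol at B3LYP/6-31G(d), 32.0 kcal/mol at B3LYP-D3(BJ)/6-31G(d), 39.8 kcal/mol at M06-2X/def2-TZVP and 38.4 kcal/mol at ωB97M-V/def2-TZVP. The blind forecast of 32.0 kcal/mol for the barrier in free energy (harmonic, 1 M) above the separated molecules at ωB97M-V/def2-TZVP//B3LYP-D3(BJ)/def2-SVP in the gas phase came out 6.4 kcal/mol too low.

Next, the far side of the step. The computed reaction carries a -15.4 kcal/mol reaction energy in free energy (harmonic, 1 M) between the separate, relaxed molecules of the two sides at ωB97M-V/def2-TZVP//B3LYP-D3(BJ)/def2-SVP in the gas phase.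

I check the medium. Going from the gas phase to the SMD (solvation model based on density) continuum model of acetonitrile at B3LYP-D3(BJ)/def2-SVP, in electronic energy, raises the barrier, counted from the separated molecules, by 1.2 kcal/mol. Going from the gas phase to the SMD (solvation model based on density) continuum model of toluene at B3LYP-D3(BJ)/def2-SVP, in electronic energy, moves the barrier, counted from the separated molecules, by 0.9 kcal/mol, which counts as about the same.

Now the frontier orbitals of the two partners. The gap from the HOMO of partner B to the LUMO of partner A at B3LYP-D3(BJ)/def2-SVP, 5.3 eV, is smaller than the gap from the HOMO of partner A to the LUMO of partner B at B3LYP-D3(BJ)/def2-SVP, 6.6 eV.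

On to the geometry. I want the finished ring for scale. It has C3-C9 at 1.55 Å at the product end of the path and C7-O4 at 1.37 Å. Now the saddle point itself, carbon-carbon bond to begin with. The optimised structure has C3-C9 at 2.22 Å at the transition state. The forecast of 2.45 Å for C3-C9 came out 0.23 Å too long. I go to the carbon-oxygen bond. Here the calculation has C7-O4 at 1.79 Å. The forecast of 1.80 Å for C7-O4 came out 0.01 Å too long, which counts as a hit.

I fix my terms for the electrons. The charges are IAO charges and the bond orders are of Wiberg's kind, in the IAO basis, at B3LYP-D3(BJ)/def2-SVP. One atom at a time. The path gives O4 with a charge of -0.37 e at the reactant end of the path, then O4 with a charge of -0.41 e at the transition state. Partner A has C3 with a charge of -0.43 e at the reactant end of the path, then C3 with a charge of -0.37 e at the transition state.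

Now the bonds. The pair drawn double shows a bond order of 1.31 for C3-C7 and a bond order of 1.39 for C9-O4. The forming pair shows a bond order of 0.34 for C3-C9 and a bond order of 0.43 for C7-O4. In bond order, C7-O4 falls short of the near-single bond that the forecaster expected. I look at the motion over the saddle point. C3-C9 makes up 27% of the stretching of the two forming bonds in the imaginary mode, and C7-O4 makes up 73% of the stretching of the two forming bonds in the imaginary mode.

Last question: where on the path does the saddle point stand? C3-C9 stands at 35% of its change in bond order at the transition state, and C7-O4 stands at 41% of its change in bond order. The two bonds are closer in progress than the forecaster pictured. The two forming bonds have made 38% of their change in bond order on average. The blind forecast that the transition state would be central does not hold: the transition state is early.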